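I start with the groups on the reacting atoms in `C[C:5](=[CH2:8])[C:3](F)=[CH2:2].Clc1ccc(C[CH:9]=[O:4])cc1>>C[C:5]1=[C:3](F)[CH2:2][O:4][C@@H:9](Cc2ccc(Cl)cc2)[CH2:8]1`. C3 carries the fluorine and is bonded to the methylene end C2. C5 carries the methyl group and is bonded to the methylene end C8. C9 is the aldehyde carbon, double-bonded to O4, and it bears a benzyl group with chlorine on its ring.

The step drawn here, read from left to right, is a hetero-Diels-Alder reaction of a diene with a heterodienophile.

C8-C9 forms. C2-O4 forms. C9-O4 drops to a single bond, and so do C2-C3 and C5-C8. C5-C3 rises to a double bond. The product ring has six atoms.

What should this cost? The forecaster reasoned that the carbonyl lacked any conjugating acceptor beyond itself. It reasoned that the methyl group and the fluorine lone pairs should help C8 reach C9, but it was probably mistaken about the fluorine, whose lone pairs push density toward C2 rather than C8. The forecaster weighed these points and guessed a figure for the barrier.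

What should it release? The forecaster reasoned that two pi bonds were traded for two sigma bonds. It thought that carbonyl pi bonds were strong and that the driving force should be weaker than with carbon partners alone. It expected the step to release energy all the same, with some relief from the more substituted ring alkene.

Now I need a number. Here the level is ωB97M-V/def2-TZVP//B3LYP-D3(BJ)/def2-SVP in the gas phase, energies are told in electronic energy and a barrier is measured from the separated molecules, save where something else is named. The calculation gives a barrier of 26.0 kcal/mol at ωB97M-V/def2-TZVP//B3LYP-D3(BJ)/def2-SVP in the gas phase, in electronic energy, above the separated molecules. The blind forecast of 26.0 kcal/mol for the barrier in electronic energy above the separated molecules at ωB97M-V/def2-TZVP//B3LYP-D3(BJ)/def2-SVP in the gas phase came out exactly right, which counts as a hit.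

I move the starting point next. The two partners can also sit in a complex. From there I get a barrier of 29.1 kcal/mol at ωB97M-V/def2-TZVP//B3LYP-D3(BJ)/def2-SVP in the gas phase, in electronic energy, above the complex of the two partners. Counted from the complex of the two partners the barrier in electronic energy at B3LYP-D3(BJ)/def2-SVP in the gas phase is 4.8 kcal/mol higher than counted from the separated molecules. Keep basis-set superposition in mind: with a double-zeta basis, partners that sit close use each other's basis functions, so the complex and the saddle point both come out a few kcal/mol too low relative to the separated molecules.

Now I keep the geometries and change the method. The barrier in electronic energy above the separated molecules in the gas phase, always with the saddle point and the minima on both sides as optimised at B3LYP-D3(BJ)/def2-SVP, comes to 19.7 kcal/mol at B3LYP-D3(BJ)/def2-SVP, 23.7 kcal/mol at B3LYP-D3(BJ)/def2-TZVP, 20.5 kcal/mol at PBE0-D3(BJ)/def2-TZVP, 22.9 kcal/mol at ωB97X-D/def2-SVP and 26.0 kcal/mol at ωB97M-V/def2-TZVP. I take the changes one at a time. For a change of basis alone, with B3LYP-D3(BJ)/def2-SVP as the reference, B3LYP-D3(BJ)/def2-TZVP//B3LYP-D3(BJ)/def2-SVP gives a barrier, counted from the separated molecules, that is 4.0 kcal/mol higher, in electronic energy in the gas phase. For a change of functional alone, with B3LYP-D3(BJ)/def2-SVP as the reference, ωB97X-D/def2-SVP//B3LYP-D3(BJ)/def2-SVP gives a barrier, counted from the separated molecules, that is 3.2 kcal/mol higher, in electronic energy in the gas phase. For a change of both, with B3LYP-D3(BJ)/def2-SVP as the reference, PBE0-D3(BJ)/def2-TZVP//B3LYP-D3(BJ)/def2-SVP moves the barrier, counted from the separated molecules, by no more than 0.8 kcal/mol, in electronic energy in the gas phase: the two values count as about the same.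

That leaves the destination of the step. I find a reaction energy of -28.1 kcal/mol at ωB97M-V/def2-TZVP//B3LYP-D3(BJ)/def2-SVP in the gas phase, in electronic energy, between the separate, relaxed molecules of the two sides. The blind forecast of -20.0 kcal/mol for the reaction energy in electronic energy between the separate, relaxed molecules of the two sides at ωB97M-V/def2-TZVP//B3LYP-D3(BJ)/def2-SVP in the gas phase came out 8.1 kcal/mol too high. The path itself has a reaction energy of -25.0 kcal/mol at ωB97M-V/def2-TZVP//B3LYP-D3(BJ)/def2-SVP in the gas phase, in electronic energy, between the minima at the two ends of the path. I also note a reaction energy of -23.6 kcal/mol at B3LYP-D3(BJ)/def2-SVP in the gas phase, in electronic energy, between the minima at the two ends of the path.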